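Which paths lie open when `c1ccc(-[c:9]2[cH:8][cH:5]o[cH:3]2)cc1` meets `[O:7]=[CH:1]C(F)F`, what barrier does each path show, and in what do their transition states differ?

All four paths start from the same two molecules. In each one the carbon-oxygen double bond of the aldehyde, C1 and O7, adds across C3 and C5, the two ring carbons bonded to the ring oxygen. C3 is bonded to C9, the carbon that bears the phenyl group, and C5 is bonded to C8. On every path two new bonds form, C1-O7 drops to a single bond, C3-C9 and C8-C5 drop to single bonds, and C9-C8 rises to a double bond. The reacting atoms form a ring of six atoms at the transition state, and the ring oxygen stays in the product as a bridge between C3 and C5.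

The paths part in two ways. The meta paths, drawn here for the exo case as `c1ccc(-[c:9]2[cH:8][cH:5]o[cH:3]2)cc1.FC(F)[CH:1]=[O:7]>>FC(F)[C@@H:1]1[C@@H:3]2O[C@@H:5]([CH:8]=[C:9]2c2ccccc2)[O:7]1`, form C3-C1 and C5-O7. The para paths, drawn here for the endo case as `c1ccc(-[c:9]2[cH:8][cH:5]o[cH:3]2)cc1.FC(F)[CH:1]=[O:7]>>FC(F)[C@H:1]1[C@@H:5]2O[C@@H:3]([C:9](c3ccccc3)=[CH:8]2)[O:7]1`, form C5-C1 and C3-O7. Each pair comes in an exo and an endo form, and that gives four products: exo meta `FC(F)[C@H]1O[C@@H]2C=C(c3ccccc3)[C@H]1O2`, endo para `FC(F)[C@@H]1O[C@H]2O[C@@H]1C=C2c1ccccc1`, endo meta `FC(F)[C@H]1O[C@H]2C=C(c3ccccc3)[C@@H]1O2` and exo para `FC(F)[C@@H]1O[C@@H]2O[C@H]1C=C2c1ccccc1`.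

Three questions stand open. How far have the forming bonds come at each transition state? What barrier does each path show? And what differs between the transition states?

Progress is read from the bonds themselves. Charges are IAO charges and bond orders are Wiberg bond orders in the IAO basis, at B3LYP-D3(BJ)/def2-SVP. Start with the exo meta path, where C3-C1 and C5-O7 are the forming bonds: on average the two forming bonds stand at 50% of their change in bond order at the transition state of the exo meta path. Within that pair, at the transition state of the exo meta path, C5-O7 is less advanced than C3-C1. Turning to the endo para path, with C5-C1 and C3-O7 forming, on average the two forming bonds stand at 51% of their change in bond order at the transition state of the endo para path, and C5-C1 is further along than C3-O7 at the transition state of the endo para path. The endo meta path forms the same pair as the exo meta path: on average the two forming bonds stand at 51% of their change in bond order at the transition state of the endo meta path, and C3-C1 is further along than C5-O7 at the transition state of the endo meta path. The exo para path forms the same pair as the endo para path: on average the two forming bonds stand at 49% of their change in bond order at the transition state of the exo para path. As for the position along the path, the transition state is central in all four paths.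

Now the energies. Here the level is ωB97M-V/def2-TZVP//B3LYP-D3(BJ)/def2-SVP in the gas phase, energies are told in electronic energy and a barrier is measured from the separated molecules, save where something else is named. The exo meta path has a barrier on the exo meta path of 14.9 kcal/mol in electronic energy above the separated molecules at ωB97M-V/def2-TZVP//B3LYP-D3(BJ)/def2-SVP in the gas phase. The endo para path comes to a barrier on the endo para path of 15.7 kcal/mol in electronic energy above the separated molecules at ωB97M-V/def2-TZVP//B3LYP-D3(BJ)/def2-SVP in the gas phase. The endo meta path shows a barrier on the endo meta path of 15.2 kcal/mol in electronic energy above the separated molecules at ωB97M-V/def2-TZVP//B3LYP-D3(BJ)/def2-SVP in the gas phase. The exo para path has a barrier on the exo para path of 16.3 kcal/mol in electronic energy above the separated molecules at ωB97M-V/def2-TZVP//B3LYP-D3(BJ)/def2-SVP in the gas phase. Over these paths the calculation finds a range of 1.4 kcal/mol between the lowest and the highest value of the barrier in electronic energy above the separated molecules at ωB97M-V/def2-TZVP//B3LYP-D3(BJ)/def2-SVP in the gas phase in the series.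

For the two meta paths, the barrier in electronic energy above the separated molecules at ωB97M-V/def2-TZVP//B3LYP-D3(BJ)/def2-SVP in the gas phase of the endo meta path and that of the exo meta path lie 0.3 kcal/mol apart, which counts as about the same. As for the verdict, the exo meta path and the endo meta path lie too close to name a winner. For the two para paths, the barrier in electronic energy above the separated molecules at ωB97M-V/def2-TZVP//B3LYP-D3(BJ)/def2-SVP in the gas phase on the exo para path, 16.3 kcal/mol, and that on the endo para path, 15.7 kcal/mol, are about the same. Comparing the two exo paths, going from the exo para path to the exo meta path lowers the barrier in electronic energy above the separated molecules at ωB97M-V/def2-TZVP//B3LYP-D3(BJ)/def2-SVP in the gas phase by 1.4 kcal/mol, from 16.3 kcal/mol to 14.9 kcal/mol. Another pair crosses the fork: the barrier in electronic energy above the separated molecules at ωB97M-V/def2-TZVP//B3LYP-D3(BJ)/def2-SVP in the gas phase of the exo meta path and that of the endo para path lie 0.8 kcal/mol apart, which counts as about the same.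

What differs at the transition states? On the balance between the two forming bonds, in rising order of the synchronicity at the transition state: the exo meta path, 0.70, and the endo meta path, 0.71, about the same; the endo para path, 0.77, and the exo para path, 0.77, about the same. Where does the charge sit on the two ring carbons that take the new bonds? The exo meta path has 0.03 e on C3 at the transition state of the exo meta path and 0.17 e on C5. The exo para path has 0.03 e on C5 at the transition state of the exo para path and 0.17 e on C3. Last, the products: in rising order of the reaction energy in electronic energy between the separate, relaxed molecules of the two sides at ωB97M-V/def2-TZVP//B3LYP-D3(BJ)/def2-SVP in the gas phase: the exo meta path, -7.6 kcal/mol, and the exo para path, -7.4 kcal/mol, and the endo meta path, -6.9 kcal/mol, and the endo para path, -6.7 kcal/mol, about the same.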